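Both molecules carry nitrogen or oxygen groups directly on the atoms that react, as the drawing shows: `[H]/[N:5]=[C:9](/C)N.N/[CH:1]=[CH:8]\O>>C[C:9]1(N)[NH:5][CH:1](N)[CH:8]1O`. A carbon-carbon bond forms, a carbon-nitrogen bond forms, a carbon-carbon double bond becomes a single bond and a carbon-nitrogen double bond becomes a single bond: this step and the other members of its class, steps that start from two molecules, taken from a public data set and computed anew, share this pattern of bonds. Of a structure only the changing bonds, and which of them have an atom in common, decide on membership; 10 non-hydrogen atoms is the largest member's size.

The molecule with the methyl group is an amidine: C9 bears that methyl group and an amino group and is double-bonded to N5, and N5 bears one hydrogen. In the other molecule a double bond joins C1 and C8; C1 bears an amino group and one hydrogen, and C8 bears a hydroxyl group and one hydrogen, making this molecule an enol and an enamine in one. Neither molecule carries a formal charge as drawn, and neither holds a ring.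

Two bonds form. C9-C8 is a new bond between the amidine carbon and the carbon with the hydroxyl group. N5-C1 is a new bond between the amidine nitrogen with its hydrogen and the carbon with the amino group. In the same step C8-C1 drops to a single bond and C9-N5 drops to a single bond. At the saddle point C9, C8, C1 and N5 form a ring of four atoms.

New in the product is a four-membered ring of three carbons and one nitrogen. This ring has the methyl and amino groups on C9, one hydrogen on N5, an amino group on C1 next to N5, and the hydroxyl group on C8 next to C9.

The two barriers told here count from the separated molecules; in this class two molecules meet at the saddle point; all at B3LYP-D3(BJ)/def2-SVP, geometries and harmonic frequencies too, as ideal gases at 298.15 K and 1 atm each. The Gibbs free energy of activation is the electronic barrier plus the changes in zero-point energy and thermal enthalpy, plus the entropy term, which is minus the temperature times the change in entropy. For this step the calculation gives 44.9 kcal/mol in electronic energy and 59.0 kcal/mol in free energy: its correction is +14.1 kcal/mol. The entropy term alone comes to +14.5 kcal/mol: at the saddle point two molecules move as one unit, and free motion has turned into vibration. 82 of this class's steps give a median correction of +13.4 kcal/mol; their middle four fifths span +12.1 kcal/mol to +14.4 kcal/mol; the step told here lies inside that range. A margin of 1.3 kcal/mol around the electronic barrier plus 13.4 kcal/mol took in at least four in five of these steps: keep it for a further step. The rule's answer for this step is 58.3 kcal/mol, the calculated barrier 59.0 kcal/mol; they part by 0.7 kcal/mol: inside the margin.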